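`C=[C:8](C)[CH:2]=O.CC[NH:3]C`

The ring in which the bonds change at the saddle point holds four atoms, H3, C8, C2 and N3, in the reaction `C=[C:8](C)[CH:2]=O.CC[NH:3]C>>CC[N:3](C)[CH:2]=O.C=[CH:8]C`. A class here gathers steps in which the same bonds change; in this step a carbon-hydrogen bond forms, a carbon-nitrogen bond forms, a carbon-carbon bond breaks and a hydrogen-nitrogen bond breaks; its fellow members are steps that start from two molecules, from a public data set, recomputed here. For the class it counts which bonds change and which of them share an atom, nothing else in the molecules; no member has more than 10 non-hydrogen atoms. The first reactant, `C=[C:8](C)[CH:2]=O`, is methacrolein, an aldehyde. Its carbonyl carbon C2 bears a hydrogen and a double bond to oxygen, and its third bond joins it to C8. C8 is an alkene carbon: it carries a methyl group and a double bond to a terminal methylene carbon, and it bears no hydrogen. The second reactant, `CC[NH:3]C`, is ethylmethylamine, a secondary amine. Its nitrogen N3 bears an ethyl group, a methyl group and H3, the one hydrogen on that nitrogen. Both reactants are neutral, and no atom carries a formal charge as drawn. Two bonds form and two break: N3-H3 breaks and H3-C8 forms, while C8-C2 breaks and N3-C2 forms. The products are the formamide `CC[N:3](C)[CH:2]=O` and propene, `C=[CH:8]C`. In the formamide, C2 now bears N3 beside its hydrogen and its oxygen, and N3 bears no hydrogen. In propene, C8 now bears the former H3 beside its methyl group and its double bond. One level throughout, B3LYP-D3(BJ)/def2-SVP, gas phase, geometries and harmonic frequencies included; in this class two molecules meet at the saddle point; each barrier is taken from the separated molecules. At absolute zero the vibrations still hold energy, the zero-point energy; its change up to the saddle point corrects the electronic barrier. For this step the calculation gives 56.2 kcal/mol in electronic energy and 53.9 kcal/mol with zero-point energy: its correction is -2.3 kcal/mol. Four in five of 88 counted steps of the class show a correction from -2.9 kcal/mol to -0.5 kcal/mol, median -1.9 kcal/mol; this step's correction lies inside that range. For a further step of the class: its electronic barrier less 1.9 kcal/mol, margin 1.4 kcal/mol: enough in at least four of five counted steps. Tried on this step: 56.2 kcal/mol with 1.9 kcal/mol taken off comes to 54.3 kcal/mol; the calculation gives 53.9 kcal/mol: 0.4 kcal/mol off, inside the margin.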